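Two new bonds have to be made in `N#CC[C:9](=[O:4])[CH:5]=[C:8]=[O:7].C[C:2](C(F)(F)F)=[O:3]>>C[C@:2]1(C(F)(F)F)[O:4][C:9](CC#N)=[CH:5][C:8](=[O:7])[O:3]1`, O4-C2 and C8-O3, and no bond has to be broken outright, while three double bonds drop to single bonds. As drawn, from left to right, this step is a [4+2] cycloaddition of an alpha-oxoketene with a carbonyl compound to a 1,3-dioxin-4-one. The oxoketene is an open chain of four heavy atoms that take part in the reaction: O4, C9, C5 and C8. O4 is the ketone oxygen, doubly bonded to C9. C9 also carries the cyanomethyl group, whose methylene carbon links it to the cyano group, and it is singly bonded to C5 as drawn. C5 bears one hydrogen and is doubly bonded to the ketene carbon C8, which in turn is doubly bonded to O7. The carbonyl compound supplies two atoms, C2 and O3, joined by a double bond. C2 also carries a methyl group and a trifluoromethyl group. The ketone oxygen O4 bonds to the carbonyl carbon C2, and the carbonyl oxygen O3 bonds to the ketene carbon C8. In the same step, O4-C9, C5-C8 and C2-O3 each drop to a single bond, and C9-C5 rises to a double bond. The new ring has six atoms: C2, O3, C8, C5, C9 and O4. C2 is now a stereocentre, drawn with one configuration, and bears two ring oxygens beside its methyl and trifluoromethyl groups. C8 is now a lactone-type carbonyl carbon with O7 outside the ring, and the cyanomethyl group stays on the ring carbon C9.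
Gas phase, electronic energies, barriers from the complex of the two partners; the geometries come from B3LYP-D3(BJ)/def2-SVP. From the separated molecules this step's barrier at M06-2X/def2-TZVP reads 4.3 kcal/mol; they first bind to a complex 5.9 kcal/mol below them, and from that complex the barriers here are counted. -1.4 kcal/mol: by so much this step's barrier moves from M06-2X/def2-TZVP, 10.2 kcal/mol, to ωB97M-V/def2-TZVP, 8.8 kcal/mol. In its class, 248 steps computed alike, the same change comes to -1.1 kcal/mol in the median and to between -1.5 kcal/mol and -0.7 kcal/mol in eight of ten: this step lies inside that span. Add the class's median to a barrier at M06-2X/def2-TZVP: in eight of ten or more of these steps the sum lay within 0.4 kcal/mol of the barrier at ωB97M-V/def2-TZVP; on a next step of the class allow for as much. On this step itself 10.2 kcal/mol with the median added gives 9.1 kcal/mol, 0.3 kcal/mol from the 8.8 kcal/mol at ωB97M-V/def2-TZVP: within that allowance; with nothing added the two barriers lie 1.4 kcal/mol apart; this step is itself among the 248 steps counted.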